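Begin with the drawing, the one thing here that needs no trust. `C=CC[N+:7](=[CH2:3])[O-:8]` has an allyl group on N7, two hydrogens on C3, and a formal negative charge on O8 beside the formally positive N7. `CO[C:9]#[CH:5]` has a methoxy group on C9 and a lone hydrogen on C5. The two ends of the triple bond differ. Which one meets C3, and which one meets O8?

C3 and O8 are the ends that must bond to the two alkyne carbons, and two pairings are open. On the path named substituted carbon at carbon, C3-C9 forms and O8-C5 forms: `C=CC[N+:7](=[CH2:3])[O-:8].CO[C:9]#[CH:5]>>C=CC[N:7]1[CH2:3][C:9](OC)=[CH:5][O:8]1`. On the path named substituted carbon at oxygen, C3-C5 forms and O8-C9 forms: `C=CC[N+:7](=[CH2:3])[O-:8].CO[C:9]#[CH:5]>>C=CC[N:7]1[CH2:3][CH:5]=[C:9](OC)[O:8]1`. Each drawn product holds a ring of five atoms. The methoxy group stands on a ring carbon bonded to C3 in `C=CC[N:7]1[CH2:3][C:9](OC)=[CH:5][O:8]1` and on a ring carbon bonded to O8 in `C=CCN1CC=C(OC)O1`.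

What should the structures alone lead one to expect? The forecaster reasoned that the methoxy oxygen would push electron density onto C5 and leave C9 poor in it. The forecaster judged that the filled orbital of the alkyne and the empty orbital of the nitrone would carry the main interaction. It reasoned that the empty orbital would be largest at C3 and that the filled orbital would be largest at C5. That should pair C3 with C5 and leave O8 to bond to C9. The forecaster thought that the other pairing would lose this match at both termini. The forecaster expected that the substituted carbon at oxygen path would have the lower barrier, and it judged that the gap could be given a figure.

What follows is electronic energy at ωB97M-V/def2-TZVP on geometries from B3LYP-D3(BJ)/def2-SVP in the gas phase wherever nothing else is named, with each barrier counted from the separated molecules. The blind forecast that the substituted carbon at oxygen path would have the lower barrier holds: the barrier in electronic energy above the separated molecules at ωB97M-V/def2-TZVP//B3LYP-D3(BJ)/def2-SVP in the gas phase on the substituted carbon at oxygen path, 10.1 kcal/mol, is lower than that on the substituted carbon at carbon path, 13.6 kcal/mol. On the size of the margin, the blind forecast of 4.0 kcal/mol for the gap by which the substituted carbon at oxygen path would lie below the other, both barriers taken in electronic energy above the separated molecules at ωB97M-V/def2-TZVP//B3LYP-D3(BJ)/def2-SVP in the gas phase, came out 0.5 kcal/mol too large, which counts as a hit. The substituted carbon at oxygen path is favoured over the substituted carbon at carbon path, of the paths computed, and the barrier in electronic energy above the separated molecules at ωB97M-V/def2-TZVP//B3LYP-D3(BJ)/def2-SVP in the gas phase of the substituted carbon at carbon path lies 3.5 kcal/mol above that of the substituted carbon at oxygen path.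

Two barriers leave open what the transition states look like. For that a further convention is needed: bond orders are Wiberg bond orders in the IAO basis and charges are IAO charges, at B3LYP-D3(BJ)/def2-SVP. The transition state is early in both paths. How far apart are the atoms that must bond? On each path the reacting atoms form a ring of five atoms at the transition state. The optimised structure shows C3-C9 at 2.12 Å and O8-C5 at 2.26 Å at the transition state of the substituted carbon at carbon path. Its rival shows C3-C5 at 2.20 Å and O8-C9 at 2.28 Å at the transition state of the substituted carbon at oxygen path.

A sceptic asks next about the method. Does the order of the barriers depend on the energy method? The barrier in electronic energy above the separated molecules at B3LYP-D3(BJ)/def2-SVP in the gas phase on the substituted carbon at carbon path, 8.6 kcal/mol, is higher than that on the substituted carbon at oxygen path, 5.0 kcal/mol.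

What has to be known about the ends of the paths is the energy of the two ring products. The reaction energy in electronic energy between the separate, relaxed molecules of the two sides at ωB97M-V/def2-TZVP//B3LYP-D3(BJ)/def2-SVP in the gas phase on the substituted carbon at oxygen path, -61.5 kcal/mol, is lower than that on the substituted carbon at carbon path, -55.1 kcal/mol.

Last come the charges, taken atom by atom at the two transition states. For the methylene end, the charge on C3 at the transition state of the substituted carbon at carbon path, -0.20 e, is more negative than that at the transition state of the substituted carbon at oxygen path, -0.17 e. At the oxygen end of the same partner, the charge on O8 at the transition state of the substituted carbon at carbon path, -0.43 e, is more positive than that at the transition state of the substituted carbon at oxygen path, -0.49 e. Does the charge on O8 go along with the barrier here?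

In this pair the lower barrier in electronic energy above the separated molecules at ωB97M-V/def2-TZVP//B3LYP-D3(BJ)/def2-SVP in the gas phase goes with the more negative charge on O8 at the transition state.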